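Question: for the step `C=CC[N+:9](=[CH2:7])[O-:2].CC(=O)N[C:8](C)=[CH2:4]>>C=CC[N:9]1[CH2:7][CH2:4][C@@:8](C)(NC(C)=O)[O:2]1`, which bonds change, what does the transition state look like, and how high is the barrier?

The forecaster's first thought on seeing the structures was that the acetamido nitrogen on C8 would push its lone pair into the double bond and pile electron density on the terminal carbon C4.

As drawn, from left to right, this step is a 1,3-dipolar cycloaddition of a nitrone to an alkene.

Partner A is `C=CC[N+:9](=[CH2:7])[O-:2]`, which bears O2, C7 and N9, and partner B is `[CH2:4]=[C:8](C)NC(C)=O`, which bears C4 and C8.

The drawing settles the connections. C7-C4 and O2-C8 form, C7-N9 and C4-C8 each drop to a single bond, and the product ring holds N9, C7, C4, C8 and O2, five atoms in all. C8 carries a methyl group and the amide nitrogen in both partner B and the product.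

The forecaster reasoned that C7 would be the electrophilic end of the dipole. It expected C7 to pair with the electron-rich C4. The forecaster argued that the contact of O2 with C8 would have a weaker driving force. It expected C8 to be an encumbered target, since that carbon would end up fully substituted. The forecaster concluded that O2-C8 should be the more stretched of the two forming bonds at the saddle point. The forecaster inferred an early transition state from those long forming bonds and from the strong release of energy that it expected. It judged that C7, with no substituent, would make partner A small and reactive, and that two new sigma bonds would help to keep the climb from the complex within reach.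

Start with the separate partners. Partner A has the HOMO of partner A at -6.1 eV at B3LYP-D3(BJ)/def2-SVP and the LUMO of partner A at -0.8 eV at B3LYP-D3(BJ)/def2-SVP. Partner B has the HOMO of partner B at -6.1 eV at B3LYP-D3(BJ)/def2-SVP and the LUMO of partner B at -0.1 eV at B3LYP-D3(BJ)/def2-SVP. Set across from each other, the gap from the HOMO of partner A to the LUMO of partner B at B3LYP-D3(BJ)/def2-SVP, 6.0 eV, is larger than the gap from the HOMO of partner B to the LUMO of partner A at B3LYP-D3(BJ)/def2-SVP, 5.3 eV.

Next comes the geometry of the saddle point, where the optimised structure has C7-C4 at 2.10 Å at the transition state. The forecast of 2.18 Å for C7-C4 is 0.08 Å longer than the calculated value and counts as a hit.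

The oxygen end of the new ring comes next, with O2-C8 at 2.24 Å. The forecast of 2.50 Å for O2-C8 is 0.26 Å longer than the calculated value.

In the finished ring the calculation has C7-C4 at 1.53 Å at the product end of the path and O2-C8 at 1.44 Å.

How far have the bonds come at the saddle point? The bond orders are of Wiberg's kind, in the IAO basis and the charges are IAO charges, at B3LYP-D3(BJ)/def2-SVP. The new contacts stand at C7-C4 with a bond order of 0.45 at the transition state and O2-C8 with a bond order of 0.26. The bonds inherited from the partners stand at C7-N9 with a bond order of 1.34, C4-C8 with a bond order of 1.44 and N9-O2 with a bond order of 1.20. Measured along the path, C7-C4 has made 45% of its change in bond order, and O2-C8 has made 29% of its change in bond order. The two forming bonds have made 37% of their change in bond order on average, with a synchronicity of 0.78 at the transition state. The blind forecast that the transition state would be early holds: this is an early transition state.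

Across the step as a whole, along the path the bonds change in one stage. Electron flow between the partners at the saddle point is also computed: partner B has given up 0.07 e of charge at the transition state, and partner A has taken up 0.07 e of charge at the transition state.

That leaves the energy of the step. Unless something else is named, barriers are counted from the complex of the two partners and given in electronic energy, in the gas phase, at PBE0-D3(BJ)/def2-TZVP//B3LYP-D3(BJ)/def2-SVP. This step's numbers are for its endo transition state. Endo and exo go by the alkene's methyl group here, and not by its amide group.

Closing the ring gives a reaction energy of -24.4 kcal/mol in electronic energy between the minima at the two ends of the path at PBE0-D3(BJ)/def2-TZVP//B3LYP-D3(BJ)/def2-SVP in the gas phase.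

With a solvent model in place, going from the gas phase to the SMD (solvation model based on density) continuum model of acetonitrile at B3LYP-D3(BJ)/def2-SVP, in electronic energy, moves the barrier, counted from the complex of the two partners, by 0.6 kcal/mol: the two values count as about the same.

Turning to the choice of functional and basis set, one set of structures, the saddle point and the minima on both sides as optimised at B3LYP-D3(BJ)/def2-SVP, gives a barrier in electronic energy above the complex of the two partners in the gas phase of 16.4 kcal/mol at B3LYP-D3(BJ)/def2-SVP, 15.5 kcal/mol at B3LYP-D3(BJ)/6-31G(d), 19.2 kcal/mol at ωB97X-D/6-311+G(d,p), 18.3 kcal/mol at ωB97X-D/def2-SVP and 16.1 kcal/mol at PBE0-D3(BJ)/def2-TZVP.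

The blind forecast of 13.0 kcal/mol for the barrier in electronic energy above the complex of the two partners at PBE0-D3(BJ)/def2-TZVP//B3LYP-D3(BJ)/def2-SVP in the gas phase lies 3.1 kcal/mol under the calculated value.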